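Which bonds have to be made and broken, and between which labelled atoms, in the step `COc1ccc(/[N:3]=[C:4](\C)[O:7][C:2](C)=O)cc1>>COc1ccc([N:3]([C:4](C)=[O:7])[C:2](C)=O)cc1`? As drawn, from left to right, this step is a Mumm rearrangement.

The bond N3-C2 has to be made and the bond O7-C2 has to be broken. At C4, C4-O7 rises to a double bond and C4-N3 drops to a single bond. The reactant is an open-chain acetyl ester of an imidic acid: its acetyl carbon C2 is attached through O7 to C4, and C4 is doubly bonded to N3, which bears a para-methoxyphenyl ring. The product is an imide, in which N3 bears that ring and two acetyl groups, one built on C2 and the other on C4. The two sides are isomers, and no atom on either side carries a formal charge. O7 and N3 are both neighbours of C4, and C2 passes from one end of the O7-C4-N3 unit to the other, which amounts to the transfer of an acetyl group from oxygen to nitrogen. C2 is a carbonyl carbon on both sides: its single bond to a heteroatom leads to O7 on the left and to N3 on the right. N3 has two neighbours on the reactant side and three on the product side. O7 has two neighbours on the reactant side, and on the product side it is a carbonyl oxygen bonded to C4 alone.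

In this class one molecule becomes another; geometries, harmonic frequencies and energies are all computed at B3LYP-D3(BJ)/def2-SVP in the gas phase; both reaction energies are taken between the reactant and the product, each at its lowest located minimum, the reactant side's energy being taken off the product side's. The correction of this step is +0.6 kcal/mol: its reaction energy is -15.4 kcal/mol in electronic energy and -14.8 kcal/mol with zero-point energy. Zero-point energy is what vibrations hold even at absolute zero; as many molecules leave as entered, and what changes is how stiff the vibrations are. Class aside, over 14,077 computed steps in which one molecule becomes another, none larger than 26 non-hydrogen atoms, the corrections have their median at 0.0 kcal/mol; -0.9 kcal/mol to +1.8 kcal/mol holds four in five; so a step of no known class is estimated by its electronic reaction energy unchanged, with 1.8 kcal/mol as the margin. +0.9 kcal/mol is the median correction of 147 counted steps of this one class; four in five of them lie from +0.4 kcal/mol to +1.1 kcal/mol; this step's own correction lies inside that range. To estimate the reaction energy with zero-point energy of a further step of this class, add 0.9 kcal/mol to its electronic reaction energy and allow 0.5 kcal/mol, that range's farthest reach from its median; such a margin covers the correction alone and says nothing of how accurate either reaction energy is. On this step the coarser rule adds nothing: -15.4 kcal/mol against -14.8 kcal/mol computed, 0.6 kcal/mol apart, inside the coarser rule's margin of 1.8 kcal/mol. Worked with the class's median, -15.4 kcal/mol plus 0.9 kcal/mol comes to -14.5 kcal/mol, 0.3 kcal/mol from the computed -14.8 kcal/mol, inside the class's margin of 0.5 kcal/mol; of the two the class's rule lands nearer.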